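Start with what sits on the reacting atoms, and read it off the drawing: `[CH2:7]=[NH+:2][CH2-:9].O=[N+]([O-])c1cccc([C:1]#[CH:5])c1>>O=[N+]([O-])c1cccc([C:1]2=[CH:5][CH2:7][NH:2][CH2:9]2)c1`. What do you see on the left? One partner, `[CH2:7]=[NH+:2][CH2-:9]`, is a chain of three heavy atoms: C7, N2 and C9. C7 is a methylene end, joined to N2 by a double bond. N2 carries one hydrogen and the formal positive charge. C9 is another methylene end, joined to N2 by a single bond, and it carries the formal negative charge. The other partner, `[CH:5]#[C:1]c1cccc([N+](=O)[O-])c1`, is a benzene ring with two groups on it, a nitro group and an ethynyl group, set meta to each other. C1 is the alkyne carbon attached to that ring, so it bears the nitrophenyl group and no hydrogen. C5 is the terminal alkyne carbon and bears one hydrogen. Which of the reacting carbons carries something beyond hydrogen? C1 alone does: C7 and C9 each hold two hydrogens, and C5 holds one.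

As drawn, from left to right, this step is a 1,3-dipolar cycloaddition of an azomethine ylide to an alkyne.

What has to happen to reach the product, `O=[N+]([O-])c1cccc([C:1]2=[CH:5][CH2:7][NH:2][CH2:9]2)c1`? You need two new bonds. C7-C5 forms, joining one methylene end to the terminal alkyne carbon. C9-C1 forms, joining the other methylene end to the carbon that holds the nitrophenyl group. The chain C7, N2, C9 and the pair C5, C1 are then linked at both ends, so a ring of five atoms closes: C1, C5, C7, N2 and C9. And the bonds already there? C7-N2 drops to a single bond. C5-C1 goes from the triple bond of the alkyne to the double bond of the new ring. N2-C9 is drawn single on both sides. Does any bond break outright? As drawn, none does: every atom keeps the neighbours it came with. In the product N2 is an amine nitrogen with its hydrogen, and it carries no formal charge, and neither does C9. C5 keeps its hydrogen and C1 keeps its nitrophenyl group, so that group stands on one end of the ring's double bond. The nitro group stays where it was, meta on the benzene ring, attached to no reacting atom.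

A bond's progress is the share made of its change in Wiberg bond order from end to end of the path; the energies, electronic, in the gas phase, at B3LYP-D3(BJ)/def2-SVP, count from the complex of the two partners. The step has a barrier of 1.6 kcal/mol and a reaction energy of -79.6 kcal/mol. At the saddle point C7-C5 measures 2.45 Å (bond order 0.22) and C9-C1 measures 2.67 Å (bond order 0.13). On the mean the two forming bonds have come 14% of their way at the saddle point; the 131 steps of its class computed alike show a median of 20%, eight of ten between 15% and 23%: this step lies at the lower edge of that span, within a point of its end. Cut in two at their median reaction energy, -67.7 kcal/mol, these steps part so: the more downhill half has its saddle points at a median of 19%, the other half at 22%: in this class the bonds have come less far at the saddle points of the more downhill steps; this step is of the more downhill half. Beside two other classes computed alike, from the most downhill on, each with its median reaction energy and the median of how far the bonds have come at its saddle points: this step's class, 131 steps: -67.7 kcal/mol, 20%; a concerted [3,3] rearrangement of an O-allylic thiono compound to the S-allylic thiolo compound, 205 steps: -11.7 kcal/mol, 42%; a [2+2] cycloreversion of a beta-lactam to an alkene and an isocyanate, 36 steps: +13.8 kcal/mol, 66%. A next step of this step's class has 5 points to allow for around the class's median: eight of ten or more of its steps keep within that; less far the more downhill that next step is.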